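What can be trusted before any energy is named? Only the drawing: `CC(C)C[C:8]#[CH:7].C1CO[BH:9]O1>>CC(C)C[C:8](=[CH2:7])[B:9]1OCCO1`. C8 carries a branched chain, a methylene group joined to a carbon with two methyl groups, and C7 at the other end of the triple bond carries one hydrogen and nothing else. B9 stands in a five-membered ring between two oxygen atoms, and its one further substituent is H9. What must change? C8-B9 forms and C7-H9 forms, B9-H9 breaks, and C8-C7, drawn triple on the left, is drawn double on the right. So C8 ends up bearing the boron and the chain, and C7 ends up as a methylene end with two hydrogens. What stays untouched? The two oxygen atoms stay on B9, the ring stays whole, and the chain on C8 stays as drawn. The step drawn here, read from left to right, is a hydroboration of an alkyne by a free monomeric borane, boron and hydrogen adding to one side over four centres.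

A barrier for this step is a barrier at some level, so the level has to be named with it. The saddle point and the minima on both sides were optimised at B3LYP-D3(BJ)/def2-SVP, and every other level here is a single point on those structures. Here the level is B3LYP-D3(BJ)/def2-SVP in the gas phase, energies are told in electronic energy and a barrier is measured from the separated molecules, save where something else is named.

What does a change of level do to the barrier of this one saddle point? How large is each shift, and in which direction? Take the shifts one at a time. From B3LYP-D3(BJ)/def2-SVP to M06-2X/6-311+G(d,p)//B3LYP-D3(BJ)/def2-SVP the barrier, counted from the separated molecules, rises by 2.9 kcal/mol; both barriers are in electronic energy in the gas phase. The next shift is a separate question. From B3LYP-D3(BJ)/def2-SVP to ωB97X-D/def2-TZVP//B3LYP-D3(BJ)/def2-SVP the barrier, counted from the separated molecules, rises by 3.1 kcal/mol; both barriers are in electronic energy in the gas phase. A shift is a difference, and the heights themselves are still open. What height does each level assign to this saddle point? Keeping the structures of the saddle point and of the minima on both sides as B3LYP-D3(BJ)/def2-SVP gave them, the barrier in electronic energy above the separated molecules in the gas phase is 30.9 kcal/mol at B3LYP-D3(BJ)/def2-SVP, 33.8 kcal/mol at M06-2X/6-311+G(d,p), 31.9 kcal/mol at M06-2X/6-31G(d) and 34.0 kcal/mol at ωB97X-D/def2-TZVP.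

What does each level give for the whole step, from the separated molecules on the left to the product on the right? Computed for the whole step, the count opens with a -51.0 kcal/mol reaction energy between the separate, relaxed molecules of the two sides, in electronic energy at B3LYP-D3(BJ)/def2-SVP in the gas phase. A single point then returns a -46.3 kcal/mol reaction energy between the separate, relaxed molecules of the two sides, in electronic energy at M06-2X/6-311+G(d,p)//B3LYP-D3(BJ)/def2-SVP in the gas phase. Another single point returns a -49.4 kcal/mol reaction energy between the separate, relaxed molecules of the two sides, in electronic energy at M06-2X/6-31G(d)//B3LYP-D3(BJ)/def2-SVP in the gas phase. The remaining single point returns a -48.2 kcal/mol reaction energy between the separate, relaxed molecules of the two sides, in electronic energy at ωB97X-D/def2-TZVP//B3LYP-D3(BJ)/def2-SVP in the gas phase.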